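On the dipole side of `CC(=O)[N-:3][N+:9](C)=[CH2:7].CO[CH:4]=[CH2:1]>>CO[C@@H:4]1[N:3](C(C)=O)[N:9](C)[CH2:7][CH2:1]1`, N3 bears an acetyl group and a formal negative charge, while its neighbour N9 bears a methyl group and a formal positive charge and is double-bonded to C7, a methylene carbon. On the alkene side, C4 bears a methoxy group and one hydrogen and is double-bonded to C1, also a methylene carbon. As drawn, from left to right, this step is a 1,3-dipolar cycloaddition of an azomethine imine to an alkene. The dipole is neutral overall, with its two opposite formal charges on adjacent nitrogens, and the alkene carries no formal charge. The product is one neutral molecule built on a saturated five-membered ring of C4, N3, N9, C7 and C1. Two single bonds are new on the product side: C7-C1 forms between the two methylene carbons, and N3-C4 forms between the acetyl-bearing nitrogen and the methoxy-bearing carbon. Of the two reacting double bonds, C7-N9 drops to a single bond and C1-C4 drops to a single bond. Both formal charges are gone from the product. C4 is drawn there as a stereocentre, carrying the methoxy group, one hydrogen, N3 and C1.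

The geometries come from B3LYP-D3(BJ)/def2-SVP and stay the same at both levels; a reaction energy is the difference between the separate, relaxed molecules of the two sides; the energies are electronic, in the gas phase. For this step the calculation gives a reaction energy of -41.3 kcal/mol at B3LYP/def2-SVP and of -49.2 kcal/mol at B3LYP-D3(BJ)/def2-SVP; the shift is -7.9 kcal/mol. Within the class, over 238 counted steps, the same change of level shifts the reaction energy by -8.8 kcal/mol in the median, by -10.7 kcal/mol to -7.3 kcal/mol in eight of ten; among those counted, this step lies inside that span. As to a further step of the class, take 8.8 kcal/mol off its reaction energy at B3LYP/def2-SVP to estimate the one at B3LYP-D3(BJ)/def2-SVP; the margin is 1.9 kcal/mol, as far as that span reaches from the median; the margin is on the shift between the two levels alone, not on how accurate either level is. On this step: -41.3 kcal/mol less 8.8 kcal/mol gives -50.1 kcal/mol; the calculation at B3LYP-D3(BJ)/def2-SVP has -49.2 kcal/mol, 0.9 kcal/mol away, inside the margin.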